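Which of the two new bonds in this ring closure has come further by the time the saddle point is reached? The step as drawn is `N#C[C:6]#[N+:8][O-:3].CC(C)(C)[C:2](c1ncco1)=[S:4]>>CC(C)(C)[C@:2]1(c2ncco2)[O:3][N:8]=[C:6](C#N)[S:4]1`. As drawn, from left to right, this step is a 1,3-dipolar cycloaddition of a nitrile oxide to a thiocarbonyl group. Partner A is `N#C[C:6]#[N+:8][O-:3]`, which bears O3, C6 and N8, and partner B is `CC(C)(C)[C:2](=[S:4])c1ncco1`, which bears C2 and S4.

Start with what the drawing demands. In partner A, C6 carries a cyano group and is triply bonded to N8; N8 bears the formal positive charge, and O3, attached to it, the formal negative one. In partner B, C2 is doubly bonded to S4 and carries a tert-butyl group and an oxazole ring, joined through the ring carbon that stands between its nitrogen and its oxygen. Two bonds form, C6-S4 and O3-C2. As drawn, S4-C2 drops to a single bond and C6-N8 drops to a double bond. The drawn product contains a five-membered ring. In it, C2 carries sulfur, oxygen, the tert-butyl group and the oxazole ring.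

The drawing leaves several things open. Does the path pass through an intermediate, or is there a single event? How far apart are the reacting atoms at the saddle point, and how much of each change has happened there? What does each partner pay to reach that shape, and how high is the barrier?

The path runs in one stage. The optimised structure has C6-S4 at 2.34 Å and O3-C2 at 2.69 Å at the transition state. In the finished ring, the calculation places C6-S4 at 1.77 Å at the product end of the path and O3-C2 at 1.46 Å.

By bond order is meant the Wiberg bond order in the IAO basis, at B3LYP-D3(BJ)/def2-SVP. The saddle point carries C6-S4 with a bond order of 0.32 at the transition state and O3-C2 with a bond order of 0.12. The bonds already present in the partners show C6-N8 with a bond order of 1.98, S4-C2 with a bond order of 1.55 and N8-O3 with a bond order of 1.47. For the opening question, C6-S4 has covered 31% of the way to its product bond order, and O3-C2 has covered 13% of the way to its product bond order. Along the path O3-C2 lags behind C6-S4. Placed on the whole path, the two forming bonds have made 22% of their change in bond order on average at the transition state, and the transition state is early.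

Energies come next: what follows is free energy (low modes after Grimme, 1 M) at M06-2X/def2-TZVP on geometries from B3LYP-D3(BJ)/def2-SVP in the gas phase, with each barrier counted from the complex of the two partners, wherever nothing else is named. Which pairing of filled and empty frontier orbitals lies closer in energy? The gap from the HOMO of partner A to the LUMO of partner B at B3LYP-D3(BJ)/def2-SVP, 5.6 eV, is larger than the gap from the HOMO of partner B to the LUMO of partner A at B3LYP-D3(BJ)/def2-SVP, 3.7 eV. What does it cost to bend each partner into shape? The electronic distortion energy of partner A at B3LYP-D3(BJ)/def2-SVP in the gas phase, 14.8 kcal/mol, is larger than that of partner B, 1.5 kcal/mol. Opposite these costs stands an electronic interaction energy of -14.3 kcal/mol between the two distorted partners at the transition state at B3LYP-D3(BJ)/def2-SVP in the gas phase.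

How high is the climb from the complex? The calculation arrives at a 13.5 kcal/mol barrier in free energy (low modes after Grimme, 1 M) above the complex of the two partners at M06-2X/def2-TZVP//B3LYP-D3(BJ)/def2-SVP in the gas phase. And where does the step end? The path closes with a reaction energy that comes to -33.8 kcal/mol in free energy (low modes after Grimme, 1 M) between the minima at the two ends of the path at M06-2X/def2-TZVP//B3LYP-D3(BJ)/def2-SVP in the gas phase.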